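In `FC(F)(F)c1ccc(C[CH:5]=[O+:6][BH3-:8])cc1` the carbon C5 carries one hydrogen and a methylene group, and that methylene group links it to a benzene ring with a trifluoromethyl group at the opposite ring position. C5 is double-bonded to the oxygen O6, which bears a formal plus charge. O6 is also bonded to the boron B8, which holds three hydrogens, H8 among them, and bears a formal minus charge. The other side is `FC(F)(F)c1ccc(C[CH2:5][O:6][BH2:8])cc1`, a neutral molecule in which O6 joins the two-carbon chain on the ring to a boron with two hydrogens. The step drawn here, read from left to right, is a hydride shift from boron to carbon in the Lewis adduct of a borane and a carbonyl compound. The new bond on the product side is H8-C5, and the bond that is gone is B8-H8: H8 passes from B8 to C5. C5 ends up with four neighbours: the methylene carbon, O6, the former H8 and its original hydrogen. C5-O6 drops to a single bond. B8 is left with three neighbours, O6 and two hydrogens, and its formal minus charge is gone, as is the formal plus charge on O6.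

One set of geometries, optimised at B3LYP-D3(BJ)/def2-SVP, serves both levels; the comparison is of electronic energies in the gas phase; reaction energies are differences between the reactant and the product, each at its lowest located minimum. At M06-2X/def2-TZVP this step's reaction energy is -43.5 kcal/mol; at ωB97M-V/def2-TZVP it is -40.9 kcal/mol; that is a shift of +2.6 kcal/mol. Within the class, over 253 counted steps, shifts run from +1.8 kcal/mol to +2.6 kcal/mol in eight cases of ten, with a median of +2.2 kcal/mol; this step is among those counted and lies at the upper end of that span. With a further step of this class in hand, the class's rule gives its reaction energy at ωB97M-V/def2-TZVP as the one at M06-2X/def2-TZVP plus 2.2 kcal/mol, give or take 0.4 kcal/mol, as far as that span reaches from the median; it is the shift's spread that the margin measures: how near either level comes to the true value is another matter. Worked on this step, -43.5 kcal/mol plus 2.2 kcal/mol makes -41.3 kcal/mol; at ωB97M-V/def2-TZVP the calculation gives -40.9 kcal/mol, 0.4 kcal/mol away, inside the margin.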